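As drawn, the reaction `Clc1ccc[c:9]([N:3]=[N+:6]=[N-:4])[n:2]1>>Clc1ccc[c:9]2[n:3][n:6][n:4][n:2]12` carries an azide group on C9 of a pyridine ring and a chlorine on the other ring carbon next to the ring nitrogen N2. As drawn, from left to right, this step is an azide-tetrazole ring closure.

The reactant is a pyridine with two substituents, one on each carbon flanking N2. The azide group is a chain of three nitrogens: N3 is bonded to C9, N6 is the central atom with a formal positive charge, and N4 is the terminal atom with a formal negative charge. In the reactant N2 has two neighbours, both ring carbons, and carries no substituent. C9 stands between N2 and N3, which places N2 and N4 at the two ends of a chain of five atoms: N2, C9, N3, N6, N4. The chlorine stands on the ring carbon at the other side of N2, attached to neither C9 nor any atom of the azide group, and it keeps its carbon in the product.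

The one bond that forms is N2-N4, and no bond breaks as drawn. C9-N3, a single bond in the reactant as drawn, gains double-bond character. The product has a new five-membered ring of four nitrogens and one carbon, fused to the six-membered ring at C9 and N2. N2 now bears three ring bonds, and N6 and N4 carry no formal charge.

On geometries from B3LYP-D3(BJ)/def2-SVP throughout: electronic energies in the gas phase, with barriers from the reactant at its lowest located minimum. This step's barrier is 22.9 kcal/mol at B3LYP-D3(BJ)/def2-SVP and 21.9 kcal/mol at ωB97M-V/def2-TZVP: it moves by -1.0 kcal/mol. Eight of ten of the 355 steps of its class computed alike show a move between -1.0 kcal/mol and +0.8 kcal/mol, with a median of -0.4 kcal/mol: this step lies at the lower edge of that span. The class's median move, -0.4 kcal/mol, is small: what counts on a next step of this class computed alike is the allowance: the barrier at B3LYP-D3(BJ)/def2-SVP with the median added came within 1.2 kcal/mol of the barrier at ωB97M-V/def2-TZVP in eight of ten or more of these steps. Tried on this step: 22.5 kcal/mol expected, 21.9 kcal/mol found at ωB97M-V/def2-TZVP: off by 0.6 kcal/mol, inside the allowance.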